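I start with what is drawn. The first molecule is `[CH:9]#[N+:2][CH2-:4]`. C9 carries one hydrogen and a triple bond to N2, and N2 carries the formal positive charge. C4 is joined to N2, carries two hydrogens and bears the formal negative charge. That gives me two carbon ends on one nitrogen. The second molecule is `COC(=O)CC[C:1]#[CH:8]`. C8 carries one hydrogen. C1 carries the chain, and the ester carbon sits two methylene groups away from C1. I note that each end of the triple bond looks different, and that each end of the first molecule looks different too.

Now the fork. Two carbon ends can meet two carbon ends in two ways, and I write both down. Path 2 is `[CH:9]#[N+:2][CH2-:4].COC(=O)CC[C:1]#[CH:8]>>COC(=O)CC[C:1]1=[CH:8][CH2:4][N:2]=[CH:9]1`. There C9-C1 forms and C4-C8 forms. Path 1 is `[CH:9]#[N+:2][CH2-:4].COC(=O)CC[C:1]#[CH:8]>>COC(=O)CC[C:1]1=[CH:8][CH:9]=[N:2][CH2:4]1`. There C9-C8 forms and C4-C1 forms. The products are `COC(=O)CC[C:1]1=[CH:8][CH2:4][N:2]=[CH:9]1` and `COC(=O)CC[C:1]1=[CH:8][CH:9]=[N:2][CH2:4]1`, and each holds a five-membered ring. The link between C1 and C8 is a triple bond in the alkyne and a double bond in both products as drawn, and the link between C9 and N2 likewise drops from a triple to a double bond. The two paths differ only in which end goes where.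

Which pairing should be the one with the lower barrier? The forecaster reasoned that the occupied frontier orbital of the dipole would set its reactivity. It reasoned that this orbital would be concentrated on the carbanion end C4, which is probably a mistake, as in this dipole the orbital is usually taken to be larger on C9. The forecaster thought that the alkyl chain would be mildly electron-releasing and would polarize the empty orbital of the alkyne toward C8, but that direction is probably mistaken, as an electron-releasing group usually polarizes the empty orbital toward the carbon that bears the group, here C1. It argued that the chain would also make C1 the less accessible end. The forecaster judged that C4 should bond to C8 and that the slimmer C9 should bond to C1. The forecaster expected that path 2 would have the lower barrier.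

Now the barriers. Energies are given in electronic energy at ωB97M-V/def2-TZVP//B3LYP-D3(BJ)/def2-SVP in the gas phase, unless something else is named, and a barrier is counted from the separated molecules. The blind forecast that path 2 would have the lower barrier does not hold: the barrier in electronic energy above the separated molecules at ωB97M-V/def2-TZVP//B3LYP-D3(BJ)/def2-SVP in the gas phase on path 2, 9.2 kcal/mol, and that on path 1, 9.9 kcal/mol, are about the same.

I put the gap into one line. The barrier in electronic energy above the separated molecules at ωB97M-V/def2-TZVP//B3LYP-D3(BJ)/def2-SVP in the gas phase of path 1 and that of path 2 lie 0.7 kcal/mol apart, which counts as about the same. I commit to that and name no path ahead of the other: path 2 and path 1 lie too close to name a winner.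

Next I look inside the two transition states, one bond at a time. Bond orders are Wiberg bond orders in the IAO basis, at B3LYP-D3(BJ)/def2-SVP. I take path 2 now. C9-C1 has made 19% of its change in bond order at the transition state of path 2, and C4-C8 has made 21% of its change in bond order. That pair gets its own statement: at the transition state of path 2, C4-C8 and C9-C1 are about equally far along.

On to path 1. C9-C8 has made 20% of its change in bond order at the transition state of path 1, and C4-C1 has made 21% of its change in bond order. The pair again: at the transition state of path 1, C4-C1 and C9-C8 are about equally far along.

Where does each transition state stand on its path? The transition state is early in both paths. I set the two side by side, and the two paths are about the same in the mean share of their change in bond order that the two forming bonds have made and the synchronicity, all at the transition state.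

One more look at the barriers, now with the method that gave the geometries. The barrier in electronic energy above the separated molecules at B3LYP-D3(BJ)/def2-SVP in the gas phase on path 2, 6.3 kcal/mol, is lower than that on path 1, 7.6 kcal/mol.

Last, I ask what the two closed rings come to. The reaction energy in electronic energy between the separate, relaxed molecules of the two sides at ωB97M-V/def2-TZVP//B3LYP-D3(BJ)/def2-SVP in the gas phase on path 2, -94.8 kcal/mol, and that on path 1, -95.1 kcal/mol, are about the same.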